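In the reactant `C=[C:5]=[C:3](C(C)O)[O:7][C:8](C)=O` the ester oxygen O7 carries the acetyl group through its carbonyl carbon C8 and sits on C3, one end of an allene. C3 also bears a hydroxyethyl substituent. The central allene carbon C5 is joined to C3 on one side and to a terminal methylene group on the other. In the product `C=[C:5]([C:8](C)=O)[C:3](C(C)O)=[O:7]` the acetyl group stands on C5, and C3 has become a ketone carbon.

Read from the drawings, C8-C5 forms and C8-O7 breaks. C3-O7 rises to a double bond, and C3-C5 drops to a single bond. The four reacting atoms O7, C3, C5 and C8 make up a ring of four atoms at the transition state.

The forecaster reasoned that a four-membered arrangement should allow poor overlap and that no separation of charge would be well stabilised. It reasoned that the barrier should be held in check by an electrophilic acyl carbon and a nucleophilic allene, and that the conjugated carbonyl gained in the product should help too. On the sequence, the forecaster expected the allene electrons to reach for C8 first, and it expected O7 to release the acyl carbon only afterwards. The forecaster thought that an exothermic step should not have a late transition state, and that the uneven bond changes would place it centrally. No intermediate was expected, so the path should run in one stage.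

Two conventions are needed for the path itself: what follows is electronic energy at B3LYP-D3(BJ)/def2-SVP in the gas phase wherever nothing else is named, with each barrier counted from the minimum at the reactant end of the path, and bond orders are Wiberg bond orders in the IAO basis and charges are IAO charges.

The place to look along the path is the acyl carbon C8, shared between the oxygen it leaves and the carbon it goes to. Close to the top of the profile, 50% into the stretch of the path in which the bonds change, the electronic energy at B3LYP-D3(BJ)/def2-SVP in the gas phase stands at 34.8 kcal/mol above the minimum at the reactant end of the path; C8-C5 is 2.09 Å long (bond order 0.31), C8-O7 is 1.69 Å long (0.56). The location of the saddle point is given directly: the transition state lies at 53% of the stretch of the path in which the bonds change. On that position, the blind forecast that the transition state would be central holds: judged by how far the bond changes have come, the transition state is central.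

How do the two bonds to C8 share the stretch? The calculation finds that C8-O7 reaches half of its change at 53% of the stretch of the path in which the bonds change, and that C8-C5 reaches half of its change at 58% of that stretch. On the sequence: the blind forecast that C8-C5 would change before C8-O7 along the path stays open: the calculation does not settle it.

What remains to inspect is the product end, where the acetyl group has settled on its new partner. There, 99% into the stretch of the path in which the bonds change, the electronic energy at B3LYP-D3(BJ)/def2-SVP in the gas phase stands at -3.0 kcal/mol above the minimum at the reactant end of the path; C8-C5 is 1.56 Å long (bond order 0.91), C8-O7 is 2.28 Å long (0.04). On the form of the profile between the two ends: the blind forecast that the path would run in one stage holds: the path runs in one stage.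

How high is the top? For the path's own geometry level the calculation gives a 35.2 kcal/mol barrier in electronic energy above the minimum at the reactant end of the path at B3LYP-D3(BJ)/def2-SVP in the gas phase. A single-point evaluation on the same geometries gives a 37.8 kcal/mol barrier in electronic energy above the minimum at the reactant end of the path at ωB97M-V/def2-TZVP//B3LYP-D3(BJ)/def2-SVP in the gas phase. On the height, the blind forecast of 33.0 kcal/mol for the barrier in electronic energy above the minimum at the reactant end of the path at B3LYP-D3(BJ)/def2-SVP in the gas phase lies 2.2 kcal/mol under the calculated value.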